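`C[N:7](C)/[C:4](N)=[N:2]\[C:1]#N`

Begin with the ring of four reacting atoms at the saddle point, N7, C4, N2 and C1, and with the reaction that holds them: `C[N:7](C)/[C:4](N)=[N:2]\[C:1]#N>>C[N:7](C)[C:1]#N.N[C:4]#[N:2]`. The class of this step gathers steps that start from one molecule, drawn from a public data set and recomputed at one level, in each of which, as here, a carbon-nitrogen bond forms, two carbon-nitrogen bonds break and a carbon-nitrogen double bond becomes a triple bond. Membership goes by the changing bonds and by which of them share an atom, not by what else the molecule bears; the largest member has 9 non-hydrogen atoms. So what are you looking at in the reactant? One molecule, with C4 at its centre. C4 bears three nitrogens: N7, which carries two methyl groups; an amino group; and N2, joined to C4 by a double bond. N2 in turn carries C1, the carbon of a cyano group, and C1 is triple-bonded to its own nitrogen. As drawn, the double bond places N7 and C1 on the same side. Which bonds change? N7-C1 forms, between the dimethylamino nitrogen and the cyano carbon. N2-C1 breaks, and that takes the cyano carbon off N2. N7-C4 breaks as well, and that takes the dimethylamino nitrogen off the central carbon. C4-N2 rises from a double to a triple bond. How many molecules come out? Two. One is dimethylcyanamide, `C[N:7](C)[C:1]#N`: N7 now bears C1 beside its two methyl groups. The other is cyanamide, `[N:2]#[C:4]N`: C4 now bears the amino group and a triple bond to N2. One level throughout, B3LYP-D3(BJ)/def2-SVP, geometries and harmonic frequencies included; 298.15 K, an ideal gas at 1 atm; in this class one molecule passes through the saddle point; each barrier is taken from the minimum at the reactant end of the path. Zero-point energy, thermal enthalpy and entropy all change on the way up; the first two changes, and minus the temperature times the third, make the electronic barrier a free energy of activation. The electronic barrier of this step, 84.2 kcal/mol, becomes 82.2 kcal/mol in free energy: the correction amounts to -2.0 kcal/mol. 36 steps of the class are counted: their median correction is -1.9 kcal/mol, and four of five run from -2.9 kcal/mol to -1.0 kcal/mol; this step's correction lies inside that range. To estimate a further step of this class, take 1.9 kcal/mol off its electronic barrier and expect to be within 1.0 kcal/mol, as for at least four in five counted steps. Here: 82.3 kcal/mol with the median correction, 82.2 kcal/mol by the calculation: 0.1 kcal/mol apart, inside the margin.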